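Which bonds change in `C[S:7]CC1CC1.COC[CH2:8][Br:5]>>COC[CH2:8][S@+:7](C)CC1CC1.[Br-:5]`, what does the transition state look like, and what does it cost to reach it?

The forecaster could see the two structures, the bonds that change, the level, the medium and what was asked, but it could see no number of the calculation. As drawn, from left to right, this step is a bimolecular alkylation of a sulfide by an alkyl halide to a sulfonium salt. Partner A is `C[S:7]CC1CC1`, which bears S7, and partner B is `COC[CH2:8][Br:5]`, which bears Br5 and C8. S7 carries a methyl group and a cyclopropylmethyl group. C8 is a methylene carbon that carries Br5 and is joined to a second methylene carbon, which bears the methoxy group. In this step S7-C8 forms and C8-Br5 breaks, so S7 ends with three carbon neighbours and a formal positive charge, and Br5 leaves as bromide.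

The forecaster reasoned that S7 should be a soft and reasonably good nucleophile. Its two small alkyl groups should leave the approach open. The forecaster thought that C8 should offer the plain geometry of backside attack at an unbranched primary carbon. The nearby methoxy oxygen was thought to slow that attack slightly. Bromide should be a good leaving group, and the polar medium should ease the separation of charge. From these points the forecaster inferred one figure for the barrier above the complex of the two partners. The forecaster pictured each changing bond from the normal single bond of its kind. It expected C8-Br5 to stretch strongly at the transition state, and it expected S7-C8 to stay long there. The forecaster judged the transition state to be central.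

How long are the two changing bonds? The calculated path opens with C8-Br5 at 1.98 Å at the reactant end of the path. The breaking bond then stands at C8-Br5 at 2.50 Å at the transition state, and the forecast of 2.45 Å for C8-Br5 is 0.05 Å shorter than the calculated value and counts as a hit. On the other side, the path closes with S7-C8 at 1.83 Å at the product end of the path. The new bond comes in at S7-C8 at 2.54 Å at the transition state. The forecast of 2.35 Å for S7-C8 is 0.19 Å shorter than the calculated value. The three reacting atoms form an angle S7-C8-Br5 of 162° at the transition state.

How far have the bonds come? Turning to the bonding, bond orders are Wiberg bond orders in the IAO basis and charges are IAO charges, at B3LYP-D3(BJ)/ma-def2-SVP (with p functions on hydrogen). The optimised saddle point carries a bond order of 0.35 for S7-C8 at the transition state and a bond order of 0.49 for C8-Br5. Along the path the bonds change in one stage. S7-C8 has made 36% of its change in bond order at the transition state, and C8-Br5 has made 50% of its change in bond order. On average the two forming and breaking bonds stand at 43% of their change in bond order, with a synchronicity of 0.84 at the transition state. The blind forecast that the transition state would be central holds: the saddle point is central.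

How does the charge move? On sulfur the charges run from S7 with a charge of 0.01 e at the reactant end of the path to S7 with a charge of 0.24 e at the transition state. On bromine they run from Br5 with a charge of -0.13 e at the reactant end of the path to Br5 with a charge of -0.61 e at the transition state. Between the two molecules, partner A has given up 0.29 e of charge at the transition state, and partner B has taken up 0.29 e of charge at the transition state. What separates the frontier orbitals of the partners? Of the two pairings, the gap from the HOMO of partner A to the LUMO of partner B at B3LYP-D3(BJ)/ma-def2-SVP (with p functions on hydrogen), 5.7 eV, is smaller than the gap from the HOMO of partner B to the LUMO of partner A at B3LYP-D3(BJ)/ma-def2-SVP (with p functions on hydrogen), 7.7 eV.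

Now for the energies, unless something else is named, an energy here is an electronic energy at ωB97M-V/def2-TZVP on geometries from B3LYP-D3(BJ)/ma-def2-SVP (with p functions on hydrogen) in a conductor-like polarizable continuum model of acetonitrile, and a barrier is counted from the complex of the two partners; the geometries were optimised in that medium too. How much does the shape of each partner cost? On this point, the electronic distortion energy of partner B at B3LYP-D3(BJ)/ma-def2-SVP (with p functions on hydrogen) in a conductor-like polarizable continuum model of acetonitrile, 23.4 kcal/mol, is larger than that of partner A, 0.1 kcal/mol. Against that cost the calculation sets an electronic interaction energy of -11.2 kcal/mol between the two distorted partners at the transition state at B3LYP-D3(BJ)/ma-def2-SVP (with p functions on hydrogen) in a conductor-like polarizable continuum model of acetonitrile. For the whole step the computed result is a -11.1 kcal/mol reaction energy in electronic energy between the minima at the two ends of the path at ωB97M-V/def2-TZVP//B3LYP-D3(BJ)/ma-def2-SVP (with p functions on hydrogen) in a conductor-like polarizable continuum model of acetonitrile. How high is the step? One computed height is a barrier of 12.4 kcal/mol in electronic energy above the separated molecules at B3LYP-D3(BJ)/ma-def2-SVP (with p functions on hydrogen) in a conductor-like polarizable continuum model of acetonitrile. The calculation arrives in the end at a barrier of 22.2 kcal/mol in electronic energy above the complex of the two partners at ωB97M-V/def2-TZVP//B3LYP-D3(BJ)/ma-def2-SVP (with p functions on hydrogen) in a conductor-like polarizable continuum model of acetonitrile. The blind forecast of 22.0 kcal/mol for the barrier in electronic energy above the complex of the two partners at ωB97M-V/def2-TZVP//B3LYP-D3(BJ)/ma-def2-SVP (with p functions on hydrogen) in a conductor-like polarizable continuum model of acetonitrile lies 0.2 kcal/mol under the calculated value and counts as a hit.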